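What barrier does the step `C/[C:3]([C:1]#N)=[CH:8]/[N:5](C)O>>C[N:5](O)[C:1]#N.C[C:3]#[CH:8]` have, and where does it stand among steps of its kind? The class of this step gathers steps that start from one molecule, drawn from a public data set and recomputed alike, in each of which, as here, a carbon-nitrogen bond forms, a carbon-carbon bond breaks, a carbon-nitrogen bond breaks and a carbon-carbon double bond becomes a triple bond. For the class it counts which bonds change and which of them share an atom, nothing else in the molecule; no member has more than 10 non-hydrogen atoms.

C3 carries a methyl group and the cyano group, which is joined to it through C1, and C8 carries one hydrogen and N5. N5 bears a methyl group and a hydroxyl group beside C8, and it has no hydrogen. The C3-C8 double bond is drawn with C1 and N5 on the same side and with the methyl group of C3 opposite N5. In the reactant, C1 and N5 are separated by the two atoms C3 and C8. The single reactant molecule gives two molecules in this step: N5-C1 forms, C3-C1 breaks and N5-C8 breaks. One product has the cyano group on N5, which now bears it beside the methyl and hydroxyl groups. The other product is propyne, in which C3-C8 rises to a triple bond, with the methyl group on C3 and the hydrogen on C8. At the saddle point the reacting atoms N5, C1, C3 and C8 form a ring of four atoms.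

Both barriers are electronic energies in the gas phase, counted from the minimum at the reactant end of the path, on geometries from B3LYP-D3(BJ)/def2-SVP. Between B3LYP/def2-SVP and B3LYP-D3(BJ)/def2-SVP this step's barrier moves by -1.0 kcal/mol: from 94.5 kcal/mol to 93.5 kcal/mol. Eight of ten of the 56 steps of its class computed alike show a move between -1.1 kcal/mol and +0.5 kcal/mol, with a median of -0.1 kcal/mol: this step lies inside that span. In the median the class hardly moves, by -0.1 kcal/mol: what matters is the allowance; the barrier at B3LYP-D3(BJ)/def2-SVP of a next step computed alike is estimated by its barrier at B3LYP/def2-SVP with the class's median added, give or take 1.0 kcal/mol: the sum lay that near in eight of ten or more of the steps counted. With nothing added this step's barrier at B3LYP/def2-SVP lies 1.0 kcal/mol from the one at B3LYP-D3(BJ)/def2-SVP; the class's median brings it to 94.4 kcal/mol, which is 0.9 kcal/mol off: within the allowance. This step belongs to the 56 steps counted.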